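The ring in which the bonds change is drawn here: `C=C[C:2]#[N+:6][O-:9].C[CH:4]=[O:1]>>C=C[C:2]1=[N:6][O:9][C@@H:4](C)[O:1]1`. Its five atoms are C2, N6 and O9 from one molecule and C4 and O1 from the other. As drawn, from left to right, this step is a 1,3-dipolar cycloaddition of a nitrile oxide to a carbonyl group. Two bonds form, C2-O1 and O9-C4. O1-C4 drops to a single bond, and C2-N6, drawn triple on the left, is drawn double in the ring. The plus on N6 and the minus on O9 are gone from the product, while the vinyl group stays on C2 and the methyl group stays on C4.

How high is the barrier of this step? One saddle point can be quoted as several numbers, so which kind of energy is being quoted, and from what zero is it counted?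

To begin, the level is ωB97M-V/def2-TZVP//B3LYP-D3(BJ)/def2-SVP in the gas phase, the energies are given in electronic energy and a barrier is counted from the separated molecules, unless something else is named. On that footing the calculation has a 10.4 kcal/mol barrier in electronic energy above the separated molecules at ωB97M-V/def2-TZVP//B3LYP-D3(BJ)/def2-SVP in the gas phase. Zero-point energy comes next, and with it the step shows an 11.9 kcal/mol barrier in electronic energy with zero-point energy above the separated molecules at ωB97M-V/def2-TZVP//B3LYP-D3(BJ)/def2-SVP in the gas phase.

The enthalpy of activation is the heat content of the transition state minus that of the starting molecules, with zero-point and thermal motion counted in. For this step the computed figure is an 11.0 kcal/mol barrier in enthalpy above the separated molecules at ωB97M-V/def2-TZVP//B3LYP-D3(BJ)/def2-SVP in the gas phase.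

Free energy is the next kind, and here the step has a 24.1 kcal/mol barrier in free energy (harmonic, 1 atm) above the separated molecules at ωB97M-V/def2-TZVP//B3LYP-D3(BJ)/def2-SVP in the gas phase. With the low modes treated after Grimme, the entry is a 24.3 kcal/mol barrier in free energy (low modes after Grimme, 1 atm) above the separated molecules at ωB97M-V/def2-TZVP//B3LYP-D3(BJ)/def2-SVP in the gas phase. A change of standard state gives a 22.2 kcal/mol barrier in free energy (harmonic, 1 M) above the separated molecules at ωB97M-V/def2-TZVP//B3LYP-D3(BJ)/def2-SVP in the gas phase. The same change with the Grimme treatment gives a 22.4 kcal/mol barrier in free energy (low modes after Grimme, 1 M) above the separated molecules at ωB97M-V/def2-TZVP//B3LYP-D3(BJ)/def2-SVP in the gas phase.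

Now the zero. The two molecules can also meet in a complex, and the count can start there. From that minimum the calculation has a 16.8 kcal/mol barrier in electronic energy above the complex of the two partners at ωB97M-V/def2-TZVP//B3LYP-D3(BJ)/def2-SVP in the gas phase. In free energy the same start gives a 19.9 kcal/mol barrier in free energy (harmonic, 1 atm) above the complex of the two partners at ωB97M-V/def2-TZVP//B3LYP-D3(BJ)/def2-SVP in the gas phase.

How far apart do the two zeros lie in the geometry calculation? Counted from the complex of the two partners the barrier in electronic energy at B3LYP-D3(BJ)/def2-SVP in the gas phase is 8.2 kcal/mol higher than counted from the separated molecules. Keep basis-set superposition in mind: with a double-zeta basis, partners that sit close use each other's basis functions, so the complex and the saddle point both come out a few kcal/mol too low relative to the separated molecules.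

Where does the step lead? The geometry calculation has a -26.6 kcal/mol reaction energy in electronic energy between the minima at the two ends of the path at B3LYP-D3(BJ)/def2-SVP in the gas phase. The step shows a -35.8 kcal/mol reaction energy in electronic energy between the minima at the two ends of the path at ωB97M-V/def2-TZVP//B3LYP-D3(BJ)/def2-SVP in the gas phase.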